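Notes to self, starting at the reactant end, where every bond still stands as drawn. The reactant is `C#C[C@H](C=O)CO`, with labels `C#[C:1][C@@H:6](C[OH:5])[CH:4]=[O:2]`. C6 is the central carbon. It carries three groups: the ethynyl group through C1, the aldehyde group through C4, and a hydroxymethyl arm that ends in O5 with H5 on it. The product is `C#C[C@H](O)[C@H]1CO1`, with labels `C#[C:1][C@H:4]([OH:2])[C@H:6]1C[O:5]1`. There C1 is attached to C4, O2 carries the former H5, and O5 is joined to C6, so the hydroxymethyl arm has closed a three-membered ring made of O5, C6 and the methylene carbon.

Bookkeeping from the drawings. C4-C1 forms, O5-C6 forms and O2-H5 forms. C6-C1 breaks and O5-H5 breaks. C4-O2 drops to a single bond. So the ethynyl group moves from C6 to the neighbouring carbon C4, the hydrogen H5 moves from one oxygen to the other, and O5 takes the place on C6 that C1 leaves. At the transition state the reacting atoms form a ring of six atoms.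

Questions to carry along. Where on the path does the transition state lie? How high is it? Does the shift of the ethynyl group come before the hydrogen transfer and the ring closure, or do all five bonds change at once? Is there any stop on the way?

Conventions, once: bond orders are Wiberg bond orders in the IAO basis and charges are IAO charges. For the energies, barriers are counted from the minimum at the reactant end of the path; unless something else is named they are given in electronic energy, in the gas phase, at B3LYP-D3(BJ)/def2-SVP.

On the question of a stop, the path runs in one stage.

Now to the top of the path. Things to check in the molecule there: which of its two carbon partners C1 is attached to, which oxygen holds H5, and how close O5 has come to C6. In the calculation, at 56% of the stretch of the path in which the bonds change the electronic energy at B3LYP-D3(BJ)/def2-SVP in the gas phase is 77.9 kcal/mol above the minimum at the reactant end of the path, with C4-C1 at 1.54 Å (bond order 0.84), O5-C6 at 2.03 Å (0.32), O2-H5 at 1.45 Å (0.27), C6-C1 at 2.00 Å (0.28), O5-H5 at 1.08 Å (0.60). As for its place, judged by how far the bond changes have come, the transition state is central.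

This top point gives the height of the step, a barrier in electronic energy above the minimum at the reactant end of the path at B3LYP-D3(BJ)/def2-SVP in the gas phase that comes to 77.9 kcal/mol. With the energy redone on the same geometry, the calculation gives a barrier in electronic energy above the minimum at the reactant end of the path at ωB97M-V/def2-TZVP//B3LYP-D3(BJ)/def2-SVP in the gas phase that comes to 79.9 kcal/mol.

Then the sequence, taking the migrating carbon against the ring closure: along the path C4-C1 changes before O5-C6. For the bond that lets C1 go, set against the hydrogen transfer, along the path O5-H5 lags behind C6-C1. The two bonds to H5 are worth a separate line: along the path O2-H5 and O5-H5 change together.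

What remains is the product end. The thing to look at there is the new three-membered ring, meaning the distance from O5 to C6, plus whether H5 has settled on O2 and how much energy is still stored in the molecule. Computed, at 98% of the stretch of the path in which the bonds change the electronic energy at B3LYP-D3(BJ)/def2-SVP in the gas phase is 34.4 kcal/mol above the minimum at the reactant end of the path, with C4-C1 at 1.48 Å (bond order 1.01), O5-C6 at 1.57 Å (0.87), O2-H5 at 0.98 Å (0.76), C6-C1 at 2.33 Å (0.02), O5-H5 at 1.70 Å (0.11).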